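The bonds that have to be made and broken can be read from this reaction: `CC(=O)O/[CH:8]=[CH:4]/[CH2:7][O:1][C:6](C)=[CH2:2]>>CC(=O)O[C@H:8]([CH2:2][C:6](C)=[O:1])[CH:4]=[CH2:7]`. Which bond is new? C2-C8 forms, and you can see that it joins a methylene end to the carbon that carries the acetate group. Which bond is lost? O1-C7 breaks, and this is the ether link in the middle of the reactant.

Now read along the reactant's chain with me. C2 is a terminal methylene carbon, double-bonded to C6. C6 carries a methyl group and O1. On its other side O1 is joined to C7, a methylene carbon. C7 is bonded to C4, and C4 is double-bonded to C8, which carries the acetate group through that group's own oxygen.

What about the other bonds in the chain? C2-C6 drops to a single bond, and C4-C8 drops to a single bond. C6-O1 rises to a double bond, and C7-C4 rises to a double bond. All six changes belong to the same step, and no bond of the acetate group changes.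

What do you have in the product? O1 is now the carbonyl oxygen of a methyl ketone at C6, and C2 is a methylene carbon between C6 and C8. C4 and C7 make up a vinyl group on C8. C8 holds the acetate oxygen, a hydrogen, C2 and C4, four different groups, and the product is drawn as a single enantiomer.

And the saddle point between these two structures? There the reacting atoms form a ring of six atoms, in the shape of a boat.

No structure was relaxed in a solvent: each number there rests on single points at the gas-phase geometries and is set against the gas phase; energies are electronic, at B3LYP-D3(BJ)/def2-SVP, the barrier counted from the minimum at the reactant end of the path; 0.5 kcal/mol or less counts as about the same. The calculation gives a barrier of 28.0 kcal/mol in the gas phase. In the conductor-like model acetonitrile lowers the barrier by 1.5 kcal/mol and toluene lowers it by 0.8 kcal/mol. In SMD acetonitrile lowers the barrier by 1.4 kcal/mol and toluene lowers it by 0.9 kcal/mol. Which of the two continuum models is used, the conductor-like one or SMD, moves the barrier by no more than 0.5 kcal/mol for either solvent. By charge is meant the IAO charge. The labelled atoms are O1, C2, C4, C6, C7 and C8, the chain of the reactant as drawn, and at them C2-C8 forms, O1-C7 breaks, C6-O1 and C7-C4 rise to double bonds, and C2-C6 and C4-C8 drop to single bonds. Signs aside, the labelled atoms bear 0.28 e more charge at the transition state than at the reactant end of the path. Of every 100 steps computed alike whose labelled atoms bear over 0.10 e more charge, signs aside, at the transition state, acetonitrile in the conductor-like model lowers the barrier in 64, leaves it about the same in 20 and raises it in 16: this step is one of the 64 with the lower barrier; in SMD acetonitrile lowers this step's barrier.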